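The groups at the reacting atoms can be read directly from the reaction as drawn, `C=CC[N+:8](=[CH2:5])[O-:7].C/[CH:6]=[CH:4]/C(F)(F)F>>C=CC[N:8]1[CH2:5][C@H:6](C)[C@@H:4](C(F)(F)F)[O:7]1`. As drawn, from left to right, this step is a 1,3-dipolar cycloaddition of a nitrone to an alkene.

In the nitrone, N8 carries an allyl group, a double bond to the methylene carbon C5, and O7, with a formal positive charge on N8 and a formal negative charge on O7. C5 bears two hydrogens and no other substituent. The alkene is drawn with a trans double bond between C6 and C4, each of which bears one hydrogen. C6 carries a methyl group and C4 a trifluoromethyl group, so the two alkene carbons differ in what they bear. The three-atom unit of the nitrone also has two different ends, carbon at C5 and oxygen at O7. Two orientations of the partners can therefore be written; the one drawn here joins the methylene end to the methyl-bearing carbon and the oxygen end to the trifluoromethyl-bearing carbon.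

Two bonds form: C5-C6 and O7-C4. C5-N8 drops to a single bond, and C6-C4 drops to a single bond. N8-O7 is drawn as a single bond on both sides of the arrow, and the formal charges on N8 and O7 are absent from the product. The allyl group on N8 is drawn unchanged.

The product has a new five-membered ring of N8, C5, C6, C4 and O7, in which C6 is a stereocentre bearing the methyl group and C4 a stereocentre bearing the trifluoromethyl group and O7, each with its configuration specified in the drawing.

Geometries from B3LYP-D3(BJ)/def2-SVP; on them electronic energies in the gas phase, barriers from the separated molecules. From B3LYP-D3(BJ)/def2-SVP to ωB97M-V/def2-TZVP this step's barrier goes from 6.2 kcal/mol to 12.1 kcal/mol: by +5.9 kcal/mol. The 299 steps of its class computed alike show +5.3 kcal/mol in the median for that change, eight of ten between +4.1 kcal/mol and +6.8 kcal/mol: this step lies inside that span. A next step of this class computed alike: its barrier at B3LYP-D3(BJ)/def2-SVP plus the class's median, give or take 1.5 kcal/mol, is what to expect at ωB97M-V/def2-TZVP: it held in eight of ten or more of these steps. On this step itself 6.2 kcal/mol with the median added gives 11.5 kcal/mol, 0.6 kcal/mol from the 12.1 kcal/mol at ωB97M-V/def2-TZVP: within that allowance.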